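`COC(=O)C[N+:9](=[CH2:2])[O-:6].c1cc([C:5]#[CH:1])ccn1`

Notes to self on this step. Bonds to make: C2-C1 and O6-C5. Nothing is drawn as breaking. C2-N9 drops to a single bond, and C1-C5 is drawn triple on the left and double on the right. N9-O6 is drawn single on both sides.

The reaction as drawn: `COC(=O)C[N+:9](=[CH2:2])[O-:6].c1cc([C:5]#[CH:1])ccn1>>COC(=O)C[N:9]1[CH2:2][CH:1]=[C:5](c2ccncc2)[O:6]1`.

The step drawn here, read from left to right, is a 1,3-dipolar cycloaddition of a nitrone to an alkyne.

Reading the left partner: N9 carries the formal plus charge and O6 the formal minus charge. N9 holds three groups: the methylene carbon C2 through the double bond, O6 through a single bond, and a carbon chain that ends in the methyl ester group. C2 is a bare methylene end with two hydrogens. In the right partner, C1 is the terminal alkyne carbon with its one hydrogen, and C5 carries the pyridine ring, attached at the ring carbon opposite the ring nitrogen. So C2 has to reach C1, and O6 has to reach C5.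

The product has one new five-membered ring. Going round it: N9, C2, C1, C5, O6, and back to N9. C1 keeps its hydrogen, C5 keeps the pyridine ring, and the double bond of the new ring joins those two. Both formal charges are gone on the right. The ester group and the pyridine ring are drawn the same on both sides.

Two conventions for everything below. The bond orders are of Wiberg's kind, in the IAO basis. The setting, unless another is named: electronic energy, B3LYP-D3(BJ)/def2-SVP, the gas phase, with a barrier measured from the complex of the two partners.

Along the path the bonds change in one stage.

Start with C2-C1 and O6-C5. 25% into the stretch of the path in which the bonds change, the electronic energy at B3LYP-D3(BJ)/def2-SVP in the gas phase stands at 10.6 kcal/mol above the complex of the two partners; C2-C1 is 2.35 Å long (bond order 0.19), O6-C5 is 2.37 Å long (0.14).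

Where does the transition state lie? The transition state comes at 37% of the stretch of the path in which the bonds change.

How high is it? The calculation gives a barrier that comes to 12.2 kcal/mol above the complex of the two partners, in electronic energy at B3LYP-D3(BJ)/def2-SVP in the gas phase. Right beside it stands a barrier that comes to 15.1 kcal/mol above the complex of the two partners, in electronic energy at ωB97M-V/def2-TZVP//B3LYP-D3(BJ)/def2-SVP in the gas phase.

How far have the forming bonds come at that point? At the transition state the two forming bonds stand, on average, at 29% of their change in bond order; under 40% counts as early and over 60% as late, so it is early; the per cent of the stretch measures something else, the place on the way.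

Now C2-C1 and O6-C5 once more, beyond the barrier. 75% into the stretch of the path in which the bonds change, the electronic energy at B3LYP-D3(BJ)/def2-SVP in the gas phase stands at 12.2 kcal/mol below the complex of the two partners; C2-C1 is 1.62 Å long (bond order 0.91), O6-C5 is 1.86 Å long (0.68).

At 75% of that stretch the path is not yet at its end: the energy there lies 34.7 kcal/mol above the minimum at the product end of the path. The step has a -46.9 kcal/mol reaction energy between the minima at the two ends of the path, in electronic energy at B3LYP-D3(BJ)/def2-SVP in the gas phase.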